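Question: for the step below, how high is the barrier, and how far does that number differ from one level of theory to the next on one set of optimised structures?

`CC(=O)[N-:8][N+:5](C)=[CH2:3]` carries an acetyl group on N8, which bears the formal negative charge, and a methyl group on N5, which bears the formal positive charge. N5 is double-bonded to C3, a bare methylene end. `N#CC[C:7]#[CH:9]` has a hydrogen on C9 and the cyanomethyl group on C7. The reaction as drawn is `CC(=O)[N-:8][N+:5](C)=[CH2:3].N#CC[C:7]#[CH:9]>>CC(=O)[N:8]1[N:5](C)[CH2:3][CH:9]=[C:7]1CC#N`. As drawn, from left to right, this step is a 1,3-dipolar cycloaddition of an azomethine imine to an alkyne. Two bonds form, C3-C9 and N8-C7, and C3-N5 drops to a single bond. C9-C7 is drawn triple on the left and double on the right. The product `CC(=O)N1C(CC#N)=CCN1C` holds a five-membered ring with the two nitrogens side by side, and the acetyl, methyl and cyanomethyl groups stay on the atoms that carried them.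

The saddle point and the minima on both sides were optimised at B3LYP-D3(BJ)/def2-SVP, and every other level here is a single point on those geometries. Three things are open. How high is the barrier at the level of the geometries? What does each single point give for the same saddle point? And how far does each of those values stand from the first one?

Unless something else is named, an energy here is an electronic energy at B3LYP-D3(BJ)/def2-SVP in the gas phase and a barrier is counted from the separated molecules. The calculation gives a barrier of 8.5 kcal/mol at B3LYP-D3(BJ)/def2-SVP in the gas phase, in electronic energy, above the separated molecules. The first single point changes the basis set and keeps the functional of the geometries, and it yields a barrier of 8.0 kcal/mol at B3LYP-D3(BJ)/6-31G(d)//B3LYP-D3(BJ)/def2-SVP in the gas phase, in electronic energy, above the separated molecules. Three further levels share a second functional and differ from one another in basis set. The first of these has a barrier of 11.5 kcal/mol at M06-2X/6-31G(d)//B3LYP-D3(BJ)/def2-SVP in the gas phase, in electronic energy, above the separated molecules. The next has a barrier of 13.1 kcal/mol at M06-2X/6-311+G(d,p)//B3LYP-D3(BJ)/def2-SVP in the gas phase, in electronic energy, above the separated molecules. The third of the series has a barrier of 14.5 kcal/mol at M06-2X/def2-TZVP//B3LYP-D3(BJ)/def2-SVP in the gas phase, in electronic energy, above the separated molecules. One level remains, with a third functional, and it returns a barrier of 11.0 kcal/mol at PBE0-D3(BJ)/def2-TZVP//B3LYP-D3(BJ)/def2-SVP in the gas phase, in electronic energy, above the separated molecules.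

What do the same levels give for the whole step, from the two separate reactants to the ring? The level of the geometries has a reaction energy of -69.1 kcal/mol at B3LYP-D3(BJ)/def2-SVP in the gas phase, in electronic energy, between the separate, relaxed molecules of the two sides. The single point with the changed basis set yields a reaction energy of -69.2 kcal/mol at B3LYP-D3(BJ)/6-31G(d)//B3LYP-D3(BJ)/def2-SVP in the gas phase, in electronic energy, between the separate, relaxed molecules of the two sides. The series with the second functional opens with a reaction energy of -72.0 kcal/mol at M06-2X/6-31G(d)//B3LYP-D3(BJ)/def2-SVP in the gas phase, in electronic energy, between the separate, relaxed molecules of the two sides. Its next member has a reaction energy of -66.2 kcal/mol at M06-2X/6-311+G(d,p)//B3LYP-D3(BJ)/def2-SVP in the gas phase, in electronic energy, between the separate, relaxed molecules of the two sides. Its third member has a reaction energy of -64.6 kcal/mol at M06-2X/def2-TZVP//B3LYP-D3(BJ)/def2-SVP in the gas phase, in electronic energy, between the separate, relaxed molecules of the two sides. The remaining level returns a reaction energy of -71.2 kcal/mol at PBE0-D3(BJ)/def2-TZVP//B3LYP-D3(BJ)/def2-SVP in the gas phase, in electronic energy, between the separate, relaxed molecules of the two sides.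

That leaves the distance of each barrier from the value at the level of the geometries, taken in the same order. For the single point with the changed basis set, from B3LYP-D3(BJ)/def2-SVP to B3LYP-D3(BJ)/6-31G(d)//B3LYP-D3(BJ)/def2-SVP the barrier, counted from the separated molecules, moves by 0.5 kcal/mol: the two values count as about the same; both barriers are in electronic energy in the gas phase. Turning to the series with the second functional, from B3LYP-D3(BJ)/def2-SVP to M06-2X/6-31G(d)//B3LYP-D3(BJ)/def2-SVP the barrier, counted from the separated molecules, rises by 3.0 kcal/mol; both barriers are in electronic energy in the gas phase. For its next member, from B3LYP-D3(BJ)/def2-SVP to M06-2X/6-311+G(d,p)//B3LYP-D3(BJ)/def2-SVP the barrier, counted from the separated molecules, rises by 4.6 kcal/mol; both barriers are in electronic energy in the gas phase. For its third member, from B3LYP-D3(BJ)/def2-SVP to M06-2X/def2-TZVP//B3LYP-D3(BJ)/def2-SVP the barrier, counted from the separated molecules, rises by 6.0 kcal/mol; both barriers are in electronic energy in the gas phase. For the remaining level, from B3LYP-D3(BJ)/def2-SVP to PBE0-D3(BJ)/def2-TZVP//B3LYP-D3(BJ)/def2-SVP the barrier, counted from the separated molecules, rises by 2.5 kcal/mol; both barriers are in electronic energy in the gas phase.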